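The forecaster could see the two molecules, the bonds that change, the level and the medium; it could see no number of the calculation. What stood before it was this reaction: `[CH2:5]=[NH+:6][CH2-:1].C[C:2]#[C:3]c1ccco1>>C[C:2]1=[C:3](c2ccco2)[CH2:1][NH:6][CH2:5]1`. As drawn, from left to right, this step is a 1,3-dipolar cycloaddition of an azomethine ylide to an alkyne. Partner A is `[CH2:5]=[NH+:6][CH2-:1]`, which bears C1, C5 and N6, and partner B is `C[C:2]#[C:3]c1ccco1`, which bears C2 and C3.

What do the structures themselves say? In partner A, C5 is doubly bonded to N6, N6 carries a formal positive charge, and C1 carries a formal negative charge. In partner B, C2 and C3 share a triple bond; C2 bears a methyl group and C3 bears a furyl group. Two new bonds must form, C5-C2 and C1-C3, and they close a five-membered ring in which N6 stands between C1 and C5. C5-N6 drops to a single bond, and C2-C3 drops to a double bond.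

How high should the barrier be? The forecaster reasoned that the dipole carried no stabilising groups and that its frontier orbital would lie high. It expected the dipole to act as a strong nucleophile even toward an unactivated alkyne. It judged that the ring closure would be strongly exothermic. Because of these two things it expected a low barrier.

How long should the two forming bonds be? The forecaster reasoned that charge arriving at C2 would leave negative character on C3, where the furyl group could spread it. Charge arriving at C3 would stand next to the methyl group, which could offer nothing. The methyl end should also be the easier one to approach. So C5-C2 should be the shorter forming bond and C1-C3 the longer. The forecaster judged the furyl group a modest acceptor, so the difference between the two should stay moderate.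

What should the transition state look like? Both forming bonds were expected to stay long. The two molecules should be only slightly distorted there. The forecaster concluded that the transition state would be early.

How high is the climb in the calculation? What follows is electronic energy at ωB97M-V/def2-TZVP on geometries from B3LYP-D3(BJ)/def2-SVP in the gas phase, with each barrier counted from the separated molecules, wherever nothing else is named. For the step as a whole the calculation gives a reaction energy that comes to -88.1 kcal/mol in electronic energy between the separate, relaxed molecules of the two sides at ωB97M-V/def2-TZVP//B3LYP-D3(BJ)/def2-SVP in the gas phase. The opening figure for the climb is a barrier that comes to 4.7 kcal/mol in electronic energy above the complex of the two partners at ωB97M-V/def2-TZVP//B3LYP-D3(BJ)/def2-SVP in the gas phase. Beside it stands a barrier that comes to 1.7 kcal/mol in electronic energy above the separated molecules at ωB97M-V/def2-TZVP//B3LYP-D3(BJ)/def2-SVP in the gas phase. The blind forecast of 10.0 kcal/mol for the barrier in electronic energy above the separated molecules at ωB97M-V/def2-TZVP//B3LYP-D3(BJ)/def2-SVP in the gas phase was 8.3 kcal/mol too high.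

What does reaching that point cost each partner? The electronic distortion energy of partner A at B3LYP-D3(BJ)/def2-SVP in the gas phase, 3.3 kcal/mol, is smaller than that of partner B, 7.5 kcal/mol. Against that cost the calculation places an electronic interaction energy of -11.2 kcal/mol between the two distorted partners at the transition state at B3LYP-D3(BJ)/def2-SVP in the gas phase.

Which way does charge move between the partners? Bond orders are Wiberg bond orders in the IAO basis and charges are IAO charges, at B3LYP-D3(BJ)/def2-SVP. The occupied side has the HOMO of partner A at -4.3 eV at B3LYP-D3(BJ)/def2-SVP and the HOMO of partner B at -5.9 eV at B3LYP-D3(BJ)/def2-SVP. The empty side has the LUMO of partner A at 0.1 eV at B3LYP-D3(BJ)/def2-SVP and the LUMO of partner B at -0.6 eV at B3LYP-D3(BJ)/def2-SVP. The gap from the HOMO of partner A to the LUMO of partner B at B3LYP-D3(BJ)/def2-SVP, 3.7 eV, is smaller than the gap from the HOMO of partner B to the LUMO of partner A at B3LYP-D3(BJ)/def2-SVP, 5.9 eV. Partner A has given up 0.14 e of charge at the transition state, and partner B has taken up 0.14 e of charge at the transition state.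

How long are the two forming bonds? The optimised structure has C5-C2 measuring 2.54 Å at the transition state. The forecast of 2.20 Å for C5-C2 was 0.34 Å too short. The same structure has C1-C3 measuring 2.60 Å. The forecast of 2.35 Å for C1-C3 was 0.25 Å too short. For scale, the finished ring carries C5-C2 measuring 1.52 Å at the product end of the path and C1-C3 measuring 1.52 Å.

How far have the bonds come? The forming bonds carry a bond order of 0.18 for C5-C2 at the transition state and a bond order of 0.16 for C1-C3. The bonds already present in the partners carry a bond order of 1.34 for C5-N6, a bond order of 2.51 for C2-C3 and a bond order of 1.40 for N6-C1. C5-C2 has made 17% of its change in bond order, and C1-C3 has made 15% of its change in bond order. The two forming bonds have made 16% of their change in bond order on average. The path has a single stage. The blind forecast that the transition state would be early holds: the transition state is early.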